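The tert-butoxy member: `CC(C)(C)O[C:6](=[CH2:3])[CH2:4][Se@@:5](C)=[O:8]>>CC(C)(C)O[C:6]([CH2:3][O:8][Se:5]C)=[CH2:4]`

The pentafluoroethyl member: `C[Se@@:5]([CH2:4][C:6](C(F)(F)C(F)(F)F)=[CH2:3])=[O:8]>>C[Se:5][O:8][CH2:3][C:6](C(F)(F)C(F)(F)F)=[CH2:4]`

The pair shown is made of two reactions of a single class: each time, from left to right as drawn, a [2,3]-sigmatropic rearrangement of an allylic sulfoxide or selenoxide (the Mislow-Evans type).

The one difference between the two structures is the group on C6: the tert-butoxy member carries a tert-butoxy group there, bound through its oxygen, and the pentafluoroethyl member carries a pentafluoroethyl group, bound through carbon. The rest of this account goes for both members alike. Left-hand side: an allylic selenoxide, with C6 doubly bonded to the methylene C3 and singly bonded to the methylene C4, C4 bonded to Se5, and Se5 doubly bonded to O8. Right-hand side: O8 stands between C3 and Se5, and C4 is the terminal methylene of the double bond at C6. New on the right is C3-O8, which forms; C4-Se5 breaks and is gone. C6-C4 rises to a double bond, C3-C6 drops to a single bond, and Se5-O8 drops to a single bond. Note for later: the changed group stands on C6 on both sides, directly on an atom whose bonds change, with C3 and C4 next to it. O8 and Se5 are further off: on the left Se5 is two bonds from C6 by way of C4 and O8 three; on the right O8 is two bonds from C6 by way of C3 and Se5 three.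

Lower means more negative or less positive, and a lower member is named only where the two differ by more than 1.0 kcal/mol; right-hand side less left-hand side, taken between the reactant and the product, each at its lowest located minimum: that is either member's reaction energy; the four numbers rest on the structures optimised in the gas phase; neither the kind of energy nor the level changes: each number is an electronic reaction energy at B3LYP-D3(BJ)/def2-SVP.

The tert-butoxy member has a reaction energy of -16.8 kcal/mol in the gas phase, the pentafluoroethyl member one of -18.5 kcal/mol: a difference of 1.7 kcal/mol, and the pentafluoroethyl member lies lower.

In a conductor-like polarizable continuum model of toluene, -14.4 kcal/mol is computed as the reaction energy of the tert-butoxy member, -16.0 kcal/mol as that of the pentafluoroethyl member; the difference comes to 1.6 kcal/mol, and the lower value belongs to the pentafluoroethyl member.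

The difference, the pentafluoroethyl member's reaction energy less the tert-butoxy member's, is itself a reaction energy: that of a formal exchange, the pentafluoroethyl member's reaction run forwards and the tert-butoxy member's run backwards.

As the medium changes, the tert-butoxy member's reaction energy shifts by +2.4 kcal/mol, the pentafluoroethyl member's by +2.5 kcal/mol; with its sign, the difference is -1.7 kcal/mol before and -1.6 kcal/mol after the change, 0.1 kcal/mol apart.

The count for this class covers 66 pairs built from 59 reactions: a pair's difference changes by a median of 0.2 kcal/mol, against 2.4 kcal/mol for a reaction energy alone, both as sizes; in eight pairs out of ten the change is 0.5 kcal/mol or less; for the 39 pairs that can be ranked in the gas phase, the ranking in the conductor-like model of toluene is the same in 29, reversed in none and too close to call in 10; the pairs counted for the class include this pair.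

For one more pair from the class, take the difference in the conductor-like model of toluene to be its value in the gas phase: within 0.5 kcal/mol of that value eight times out of ten; the lower member stays the lower in 29 of 39 pairs that can be ranked; one reaction energy alone shifts by 2.4 kcal/mol in the median, at least double the 0.2 kcal/mol of a difference; the counts compare one setting with the other and give no verdict on the continuum model.

Carried over unchanged, this pair's difference would be off by 0.1 kcal/mol, within the 0.5 kcal/mol allowed; the pentafluoroethyl member stays the lower member, in the gas phase and in the conductor-like model of toluene.

How often such an estimate holds was counted on some computed cases of the class; for further cases it may hold less often.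

B3LYP-D3(BJ)/def2-SVP puts the gas-phase reaction energies too low: on the same geometries ωB97M-V/def2-TZVP gives -12.8 kcal/mol for the tert-butoxy member and -13.8 kcal/mol for the pentafluoroethyl member.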